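Before any bond has started to change, the left side of the scheme holds two molecules and the right side holds two more: `C[Se:6]C1CC1.FC(F)(F)[C:8](=[O:9])[O:3][OH:2]>>C[Se@@:6](C1CC1)=[O:2].FC(F)(F)[C:8]([OH:9])=[O:3]`.

The step drawn here, read from left to right, is an oxidation of a selenide to the selenoxide by a peracid.

The selenide `C[Se:6]C1CC1` has Se6 carrying a methyl group and a cyclopropyl ring. The peracid `[O:9]=[C:8]([O:3][OH:2])C(F)(F)F` has C8 carrying the trifluoromethyl group, a doubly bonded O9 and a singly bonded O3. O3 is joined to O2, and O2 carries H2.

Now compare the two sides, atom by atom. On the right, O2 is bonded to Se6 as the oxygen of the selenoxide, and the former H2 is bonded to O9. Se6-O2 forms and H2-O9 forms, while O2-H2 breaks and O2-O3 breaks. In the acid on the right, O3-C8 rises to a double bond and C8-O9 drops to a single bond. So one oxygen atom, O2, leaves the peracid for the selenium, and the hydrogen H2 ends up on the other oxygen of the same molecule, O9. The drawing shows the bonds and leaves open when each one moves and what the climb costs.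

For the numbers, unless something else is named, barriers are counted from the complex of the two partners and given in electronic energy, in the gas phase, at B3LYP-D3(BJ)/def2-SVP. The bond orders are of Wiberg's kind, in the IAO basis and the charges are IAO charges.

The atoms to watch are Se6 and O2, which have to join, and O3, which has to let O2 go. 2% of the way along the stretch of the path in which the bonds change, the electronic energy at B3LYP-D3(BJ)/def2-SVP in the gas phase lies 5.7 kcal/mol above the complex of the two partners; Se6-O2 measures 2.65 Å (bond order 0.15), H2-O9 measures 1.93 Å (0.06), O2-H2 measures 0.99 Å (0.78), O2-O3 measures 1.53 Å (0.82).

Where does the transition state lie? 12% of the stretch of the path in which the bonds change lies before the transition state. At the transition state the four forming and breaking bonds stand, on average, at 12% of their change in bond order; under 40% counts as early and over 60% as late, so it is early; the per cent of the stretch measures something else, the place on the way.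

How high is it? The climb comes out as a 6.3 kcal/mol barrier in electronic energy above the complex of the two partners at B3LYP-D3(BJ)/def2-SVP in the gas phase, and beside it stands a 10.7 kcal/mol barrier in electronic energy above the complex of the two partners at ωB97M-V/def2-TZVP//B3LYP-D3(BJ)/def2-SVP in the gas phase.

Do the bonds change together or one after the other? Along the path Se6-O2 changes before H2-O9, and along the path O2-H2 lags behind O2-O3. Along the path H2-O9 and O2-H2 change together. The path has a single stage.

At which point on the path is each of the four bonds halfway through its change? O2-O3 is half changed at 28% of the stretch of the path in which the bonds change, and Se6-O2 is half changed at 38% of that stretch. For H2, O2-H2 is half changed at 94% of that stretch, and H2-O9 is half changed at 92% of that stretch.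

The atoms to watch now are H2, with its two oxygen partners O2 and O9, and O3, the atom that O2 has to leave. 76% of the way along the stretch of the path in which the bonds change, the electronic energy at B3LYP-D3(BJ)/def2-SVP in the gas phase lies 11.8 kcal/mol below the complex of the two partners; Se6-O2 measures 1.79 Å (bond order 0.92), H2-O9 measures 1.72 Å (0.18), O2-H2 measures 1.05 Å (0.66), O2-O3 measures 2.36 Å (0.06).

From the point at 76% of that stretch the energy has 32.3 kcal/mol yet to fall to the minimum at the product end of the path. The calculation gives a reaction energy that comes to -44.1 kcal/mol in electronic energy between the minima at the two ends of the path at B3LYP-D3(BJ)/def2-SVP in the gas phase.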